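Let us put the whole step on the board and read it slowly: `Br[C:8]#[N+:3][O-:9].C/[CH:6]=[CH:7]/C>>C[C@@H:6]1[C:8](Br)=[N:3][O:9][C@H:7]1C`. On the left we have two partners. In one of them, a bromine sits on C8, C8 is triply bonded to N3, and N3 carries O9; the drawing places a formal positive charge on N3 and a formal negative charge on O9. The other partner has four carbons in a chain: C6 and C7 are joined by a double bond, each of them bears one hydrogen and one methyl group, and the drawing has the two methyl groups on opposite sides of that double bond. On the right we see one molecule with a ring of five atoms in it. Walking around that ring we meet C6, C8, N3, O9 and C7, and then we are back at C6. The bromine stays on C8, and each methyl group stays on its carbon. Two bonds must form, C8-C6 and O9-C7. C6-C7 drops to a single bond. C8-N3, drawn triple on the left, stands double on the right. O9 ends up with two neighbours, N3 and C7, and the formal charges are gone from the drawing.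

As drawn, from left to right, this step is a 1,3-dipolar cycloaddition of a nitrile oxide to an alkene.

Let us fix what our numbers mean as we walk along the path. Unless the sentence names something else, read every energy as electronic energy at B3LYP-D3(BJ)/def2-SVP in the gas phase and every barrier as measured from the complex of the two partners. For the bonds, the bond orders are of Wiberg's kind, in the IAO basis.

Our eyes go to the pairs that have to join, C8 with C6 and O9 with C7: 25% of the way along the stretch of the path in which the bonds change, the electronic energy at B3LYP-D3(BJ)/def2-SVP in the gas phase lies 10.9 kcal/mol above the complex of the two partners; C8-C6 measures 2.29 Å (bond order 0.23), O9-C7 measures 2.47 Å (0.16).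

Where does the transition state lie? The transition state lies at 26% of the stretch of the path in which the bonds change. And how high does it stand? The calculation gives an 11.0 kcal/mol barrier in electronic energy above the complex of the two partners at B3LYP-D3(BJ)/def2-SVP in the gas phase. Beside that value stands a 14.3 kcal/mol barrier in electronic energy above the complex of the two partners at ωB97M-V/def2-TZVP//B3LYP-D3(BJ)/def2-SVP in the gas phase. How far have the two forming bonds come at that saddle point? The two forming bonds have made 22% of their change in bond order at the transition state, on average: by that measure (under 40% early, over 60% late) it is early; where it lies on the way, in per cent of the stretch, is another measure. The path runs in one stage.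

Now we go to the other side of the saddle point, where C8-C6 and O9-C7 are the bonds to read again: 98% of the way along the stretch of the path in which the bonds change, the electronic energy at B3LYP-D3(BJ)/def2-SVP in the gas phase lies 37.8 kcal/mol below the complex of the two partners; C8-C6 measures 1.55 Å (bond order 0.96), O9-C7 measures 1.65 Å (0.82).

At 98% of that stretch the path is not yet at its end: the energy there lies 9.1 kcal/mol above the minimum at the product end of the path. In the calculation, the step has a -46.9 kcal/mol reaction energy in electronic energy between the minima at the two ends of the path at B3LYP-D3(BJ)/def2-SVP in the gas phase. This step's reaction energy is better taken from ωB97M-V/def2-TZVP, which on the same geometries gives -56.0 kcal/mol.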